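The starting molecule is `CCC(=O)C(O)O`, and with labels on the reacting atoms it reads `CC[C:1](=[O:9])[CH:7](O)[OH:8]`. C1 is a ketone carbon: it carries an ethyl group and the doubly bonded oxygen O9. Its neighbour C7 carries two hydroxyl groups and the hydrogen H7. One of these hydroxyl groups is O8 with its hydrogen H8.

What has to happen to reach `CC[CH:1]([OH:9])[C:7](=[O:8])O`? Two hydrogens change places. C7-H7 breaks and C1-H7 forms, which moves H7 from one carbon to the next. O8-H8 breaks and O9-H8 forms, which moves H8 from the hydroxyl oxygen to the ketone oxygen. As drawn, C7-O8 rises to a double bond and C1-O9 drops to a single bond. C7 ends as the carbon of a carboxylic acid group and C1 as a carbon bearing a hydroxyl group. The reacting atoms form a ring of six at the transition state.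

What would one expect from the structures alone? The forecaster reasoned that moving H8 across would leave negative charge on O8 and a protonated O9. It reasoned that C7 would then give up H7 as a hydride more readily, and that C1 would take it up more readily. The forecaster therefore expected O8-H8 to change before C7-H7. It expected a single saddle point and a path in one stage. The forecaster thought that the tight arrangement around the migrating H7 should make the barrier high, since it pictured neither catalyst nor solvent helping. The forecaster judged that the rearrangement of the heavy atoms would keep the saddle point near the middle, so its guess was a central transition state.

Two conventions come before the numbers. For the energies, energies are given in electronic energy at B3LYP-D3(BJ)/def2-SVP in the gas phase, unless something else is named, and a barrier is counted from the minimum at the reactant end of the path. For the bonds, the bond orders are of Wiberg's kind, in the IAO basis.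

Where do the two hydrogens stand on the way up? The thing to look at is H8 between its two oxygens and H7 between its two carbons: 24% into the stretch of the path in which the bonds change, the electronic energy at B3LYP-D3(BJ)/def2-SVP in the gas phase stands at 28.8 kcal/mol above the minimum at the reactant end of the path; C1-H7 is 1.88 Å long (bond order 0.07), O9-H8 is 1.30 Å long (0.35), C7-H7 is 1.17 Å long (0.78), O8-H8 is 1.24 Å long (0.51).

How high is the top? The path passes over a barrier of 39.8 kcal/mol in electronic energy above the minimum at the reactant end of the path at B3LYP-D3(BJ)/def2-SVP in the gas phase. On the same geometries the second method yields a barrier of 42.2 kcal/mol in electronic energy above the minimum at the reactant end of the path at ωB97M-V/def2-TZVP//B3LYP-D3(BJ)/def2-SVP in the gas phase. Regarding this height, the blind forecast of 35.0 kcal/mol for the barrier in electronic energy above the minimum at the reactant end of the path at B3LYP-D3(BJ)/def2-SVP in the gas phase was 4.8 kcal/mol too low.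

Where on the path does the top lie? The transition state lies at 48% of the stretch of the path in which the bonds change. The blind forecast that the transition state would be central holds: judged by how far the bond changes have come, the transition state is central.

Now the descent, where H7 between C7 and C1 is the atom to watch: 73% into the stretch of the path in which the bonds change, the electronic energy at B3LYP-D3(BJ)/def2-SVP in the gas phase stands at 26.9 kcal/mol above the minimum at the reactant end of the path; C1-H7 is 1.40 Å long (bond order 0.59), O9-H8 is 0.99 Å long (0.74), C7-H7 is 1.56 Å long (0.21), O8-H8 is 1.73 Å long (0.11).

Which of the breaking bonds goes before the other? The midpoints of change tell it: O8-H8 is half changed at 29% of the stretch of the path in which the bonds change, and C7-H7 is half changed at 55% of that stretch. As for the sequence, the blind forecast that O8-H8 would change before C7-H7 along the path holds: along the path O8-H8 changes before C7-H7.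

Is there any pause between the two transfers? On the shape of the path, the forecast that the path would run in one stage holds: the path has a single stage.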